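`CC(C)[C@H:9](CC#N)[C:4](=O)[CH:7]=[N+:3]=[N-:5]`

Notes to self on this diazo compound. Start with the neighbours of the carbonyl carbon C4, which keeps its oxygen throughout. On one side sits C9, a stereocentre with an isopropyl group, a cyanomethyl arm and one hydrogen. On the other side sits C7, which has one hydrogen and the diazo group, N3 and N5 in a row.

The reaction as drawn: `CC(C)[C@H:9](CC#N)[C:4](=O)[CH:7]=[N+:3]=[N-:5]>>CC(C)[C@H:9](CC#N)[CH:7]=[C:4]=O.[N:3]#[N:5]`

The step drawn here, read from left to right, is a Wolff rearrangement.

Reading the two sides against each other: C9-C7 forms, while C9-C4 and C7-N3 break, so C9 ends up on C7 and N3 and N5 leave as a molecule of nitrogen. C4-C7 rises to a double bond. N3-N5 is drawn double on the left and triple on the right.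

The saddle point and the minima on both sides were optimised at B3LYP-D3(BJ)/def2-SVP, and every other level here is a single point on those geometries. How high is the saddle point above the reactant? How far does that number differ from level to level? And where do the two sides of the step lie relative to each other?

Energies are given in electronic energy at B3LYP-D3(BJ)/def2-SVP in the gas phase, unless something else is named, and a barrier is counted from the reactant at its lowest located minimum.

The shifts come first, one level at a time, opening with the two levels that leave out the dispersion term. On the first of these, set against B3LYP-D3(BJ)/def2-SVP, B3LYP/6-31G(d)//B3LYP-D3(BJ)/def2-SVP lowers the barrier, counted from the reactant at its lowest located minimum, by 2.6 kcal/mol, both in electronic energy in the gas phase. Next is the one that keeps the basis set of the geometry's level: set against B3LYP-D3(BJ)/def2-SVP, B3LYP/def2-SVP//B3LYP-D3(BJ)/def2-SVP moves the barrier, counted from the reactant at its lowest located minimum, by 0.2 kcal/mol, which counts as about the same, both in electronic energy in the gas phase.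

Now the dispersion term stays in and the basis set changes: set against B3LYP-D3(BJ)/def2-SVP, B3LYP-D3(BJ)/6-31G(d)//B3LYP-D3(BJ)/def2-SVP lowers the barrier, counted from the reactant at its lowest located minimum, by 2.8 kcal/mol, both in electronic energy in the gas phase. With the term kept and the basis set swapped again, set against B3LYP-D3(BJ)/def2-SVP, B3LYP-D3(BJ)/def2-TZVP//B3LYP-D3(BJ)/def2-SVP lowers the barrier, counted from the reactant at its lowest located minimum, by 5.2 kcal/mol, both in electronic energy in the gas phase. The last level is built on another functional, with the basis set just used: set against B3LYP-D3(BJ)/def2-SVP, M06-2X/def2-TZVP//B3LYP-D3(BJ)/def2-SVP lowers the barrier, counted from the reactant at its lowest located minimum, by 5.8 kcal/mol, both in electronic energy in the gas phase.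

Now the barriers themselves, in that order of levels, opening with the geometry's own. With the saddle point and the minima on both sides kept as optimised at B3LYP-D3(BJ)/def2-SVP, the barrier in electronic energy above the reactant at its lowest located minimum in the gas phase comes to 43.7 kcal/mol at B3LYP-D3(BJ)/def2-SVP, 41.1 kcal/mol at B3LYP/6-31G(d), 43.9 kcal/mol at B3LYP/def2-SVP, 40.9 kcal/mol at B3LYP-D3(BJ)/6-31G(d), 38.5 kcal/mol at B3LYP-D3(BJ)/def2-TZVP and 37.9 kcal/mol at M06-2X/def2-TZVP.

Last open question: the two sides of the step, nitrogen and the product with its new C4-C7 double bond against the diazo compound. The step carries a -21.7 kcal/mol reaction energy in electronic energy between the separate, relaxed molecules of the two sides at B3LYP-D3(BJ)/def2-SVP in the gas phase. Going through the levels in the old order, the next entry is a -25.4 kcal/mol reaction energy in electronic energy between the separate, relaxed molecules of the two sides at B3LYP/6-31G(d)//B3LYP-D3(BJ)/def2-SVP in the gas phase. Then comes a -24.4 kcal/mol reaction energy in electronic energy between the separate, relaxed molecules of the two sides at B3LYP/def2-SVP//B3LYP-D3(BJ)/def2-SVP in the gas phase. With the dispersion term back in, the step carries a -22.7 kcal/mol reaction energy in electronic energy between the separate, relaxed molecules of the two sides at B3LYP-D3(BJ)/6-31G(d)//B3LYP-D3(BJ)/def2-SVP in the gas phase. The following basis set brings a -26.9 kcal/mol reaction energy in electronic energy between the separate, relaxed molecules of the two sides at B3LYP-D3(BJ)/def2-TZVP//B3LYP-D3(BJ)/def2-SVP in the gas phase. The closing entry is a -31.0 kcal/mol reaction energy in electronic energy between the separate, relaxed molecules of the two sides at M06-2X/def2-TZVP//B3LYP-D3(BJ)/def2-SVP in the gas phase.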